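`O=[N+]([O-])c1ccc([N:7]=[N+:8]=[N-:5])cc1.C[C:3]#[C:6]C(F)F`

Question: follow the reaction of the aryl azide with the alkyne drawn below from the reactant end to the product end, and locate its transition state.

Answer: the bonds to be made are N7-C3 and N5-C6, and the drawing has no bond that must be broken outright. The reaction as drawn is `O=[N+]([O-])c1ccc([N:7]=[N+:8]=[N-:5])cc1.C[C:3]#[C:6]C(F)F>>C[c:3]1[n:7](-c2ccc([N+](=O)[O-])cc2)[n:8][n:5][c:6]1C(F)F`. As drawn, from left to right, this step is a 1,3-dipolar cycloaddition of an azide to an alkyne.

In the azide, N7 carries the aryl ring, N8 is the central nitrogen with a formal positive charge, and N5 is the terminal nitrogen with a formal negative charge. The aryl ring holds a nitro group para to N7. In the alkyne, C3 carries the methyl group, C6 carries the difluoromethyl group, and C3-C6 is drawn as a triple bond. The drawing joins N7 to the methyl-bearing carbon C3 and N5 to the difluoromethyl-bearing carbon C6. In the drawn product, N7, N8, N5, C6 and C3 make a ring of five atoms, and N7-N8, N8-N5 and C3-C6 stand in that ring. C3 keeps its methyl group there, C6 its difluoromethyl group, and N7 its aryl ring.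

The structures alone leave open where the transition state stands on the path and how high it lies, so energies and bond orders have to enter. Here the level is B3LYP-D3(BJ)/def2-SVP in the gas phase, energies are told in electronic energy and a barrier is measured from the complex of the two partners, save where something else is named. Bond orders are Wiberg bond orders in the IAO basis.

The pairs of atoms to look at are N7 with C3 and N5 with C6: 2% of the way along the stretch of the path in which the bonds change, the electronic energy at B3LYP-D3(BJ)/def2-SVP in the gas phase lies 16.7 kcal/mol above the complex of the two partners; N7-C3 measures 2.55 Å (bond order 0.07), N5-C6 measures 2.46 Å (0.08).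

Where does the transition state lie? The transition state comes at 28% of the stretch of the path in which the bonds change. How high does that point stand? The calculation puts the climb to it at a 22.1 kcal/mol barrier at B3LYP-D3(BJ)/def2-SVP in the gas phase, in electronic energy, above the complex of the two partners. Beside it stands a 25.4 kcal/mol barrier at ωB97M-V/def2-TZVP//B3LYP-D3(BJ)/def2-SVP in the gas phase, in electronic energy, above the complex of the two partners. How far have the two forming bonds come there? At the transition state the two forming bonds stand, on average, at 21% of their change in bond order; under 40% counts as early and over 60% as late, so it is early; the per cent of the stretch measures something else, the place on the way.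

Along the path the bonds change in one stage. The next place to look is again at N7-C3 and N5-C6: 51% of the way along the stretch of the path in which the bonds change, the electronic energy at B3LYP-D3(BJ)/def2-SVP in the gas phase lies 13.3 kcal/mol above the complex of the two partners; N7-C3 measures 2.11 Å (bond order 0.49), N5-C6 measures 1.72 Å (0.74).

The path goes on beyond the point at 51% of that stretch: the energy there is still 76.0 kcal/mol above the minimum at the product end of the path. For the whole step, the calculation finds a -62.7 kcal/mol reaction energy at B3LYP-D3(BJ)/def2-SVP in the gas phase, in electronic energy, between the minima at the two ends of the path.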